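Which bonds have to be made and broken here? Start from the drawing: `C[c:1]1nc[cH:6][n:8][n:9]1.c1cncc([C:2]#[CH:5])c1>>C[c:1]1nc[cH:6][c:2](-c2cccnc2)[cH:5]1.[N:8]#[N:9]`. The step drawn here, read from left to right, is a Diels-Alder reaction of a triazine or pyridazine with an alkyne in which dinitrogen leaves in the same kinetic step. From the saddle point the path followed at this level leads down to the aromatic ring and dinitrogen and passes the bicyclic adduct's geometry without stopping at a minimum.

You make two new bonds, C1-C5 and C6-C2, and you break two, C1-N9 and N8-C6. What are the molecules? The one on the left is a triazine, a six-membered ring with three nitrogen atoms, two of them neighbours. Those two neighbours are N8 and N9. What does each reacting atom of that ring carry? C1 is bonded to N9, to an unlabelled ring nitrogen and to a methyl group. C6 is bonded to N8, to an unlabelled ring carbon and to a hydrogen. The partner is an alkyne, with C5 and C2 as its two triple-bonded carbons. C5 is the terminal alkyne carbon and carries a hydrogen. C2 carries a pyridine ring, and one ring carbon stands between the attachment carbon and the nitrogen of that ring. What stands on the right? N8 and N9 leave as dinitrogen, with N9-N8 as its triple bond. The other product has a new pyridine ring, built from C1, C5, C2, C6 and the two unlabelled ring atoms. C5-C2 is a ring bond there, and a single bond joins C2 to the pyridine ring of the alkyne.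

The structures are the gas-phase ones throughout, and a solvent model is laid on them in single-point calculations; the zero of every barrier is the separated molecules; barriers are told in electronic energy, at B3LYP-D3(BJ)/def2-SVP. This step's barrier stands at 21.7 kcal/mol in a conductor-like polarizable continuum model of acetonitrile and at 22.6 kcal/mol in the SMD (solvation model based on density) continuum model of acetonitrile, a shift of +0.9 kcal/mol with the change of model. In the class as counted, 208 steps, a median shift of +0.9 kcal/mol is found, and a span of +0.4 kcal/mol to +1.4 kcal/mol for eight of ten; this step is one of the counted; it lies within that span. When a further step of the class is taken up, add 0.9 kcal/mol to the value in the conductor-like model of acetonitrile, and the result estimates that step's barrier in the SMD model of acetonitrile, plus or minus 0.5 kcal/mol (so far does the span reach from its median); the margin speaks of the shift alone and leaves open whether either model is right; with 0.5 kcal/mol of margin on 0.9 kcal/mol, eight cases of ten share the sign of the shift, while its size runs from +0.4 kcal/mol to +1.4 kcal/mol. For the step at hand, 21.7 kcal/mol plus 0.9 kcal/mol gives 22.6 kcal/mol, the very value computed in the SMD model of acetonitrile, to the tenth; the barrier in the conductor-like model of acetonitrile, left as it is, lies 0.9 kcal/mol from the value computed in the SMD model of acetonitrile.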